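Question: follow the step `Clc1ccc(/[CH:3]=[S+:2]/[O-:7])cc1.CS[CH:6]=[CH2:4]>>CS[C@H:6]1[O:7][S:2][C@@H:3](c2ccc(Cl)cc2)[CH2:4]1` along its path from the reactant end to the product end, and name the bonds that change.

Answer: In the sulfine `[O-:7]/[S+:2]=[CH:3]/c1ccc(Cl)cc1`, C3 bears one hydrogen and a chlorophenyl ring, with the chlorine para to C3. C3 is doubly bonded to S2, which carries a formal positive charge, and the other neighbour of S2, O7, carries a formal negative charge. In the alkene `[CH2:4]=[CH:6]SC`, C6 bears one hydrogen and the methylthio group, attached through its sulfur, while C4 is the methylene end. C3 and C4 stand in separate molecules, and so do O7 and C6.

As drawn, from left to right, this step is a 1,3-dipolar cycloaddition of a sulfine (a thiocarbonyl oxide) to an alkene.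

Read from the drawing, C4 is joined to C3 and O7 is joined to C6, so two bonds form, C3-C4 and O7-C6. C3-S2 drops to a single bond, and C4-C6 drops to a single bond. The chlorophenyl ring remains on C3 and the methylthio group remains on C6. The product `CS[C@@H:6]1[CH2:4][C@H:3](c2ccc(Cl)cc2)[S:2][O:7]1` holds a ring of five atoms. Going round it, the atoms are S2, O7, C6, C4 and C3.

Two conventions come next. By bond order is meant the Wiberg bond order in the IAO basis. What follows is electronic energy at B3LYP-D3(BJ)/def2-SVP in the gas phase wherever nothing else is named, with each barrier counted from the complex of the two partners.

Where on the path does the transition state lie? The transition state comes at 37% of the stretch of the path in which the bonds change. At that place, look at the distance from C3 to C4 and the distance from O7 to C6. 37% into the stretch of the path in which the bonds change, the electronic energy at B3LYP-D3(BJ)/def2-SVP in the gas phase stands at 11.1 kcal/mol above the complex of the two partners; C3-C4 is 2.01 Å long (bond order 0.52), O7-C6 is 2.49 Å long (0.21). The climb to this transition state comes to an 11.1 kcal/mol barrier in electronic energy above the complex of the two partners at B3LYP-D3(BJ)/def2-SVP in the gas phase. Beside it stands a 16.4 kcal/mol barrier in electronic energy above the complex of the two partners at ωB97M-V/def2-TZVP//B3LYP-D3(BJ)/def2-SVP in the gas phase.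

How far have the two forming bonds come at the transition state? The two forming bonds have made 36% of their change in bond order at the transition state, on average: by that measure (under 40% early, over 60% late) it is early; where it lies on the way, in per cent of the stretch, is another measure.

Do C3-C4 and O7-C6 change together or one after the other? Along the path O7-C6 lags behind C3-C4. C3-C4 reaches half of its change at 36% of the stretch of the path in which the bonds change, while O7-C6 reaches half of its change at 69% of that stretch. The path runs in one stage.

Then C3, C4, O7 and C6 are the atoms to look at once more. 99% into the stretch of the path in which the bonds change, the electronic energy at B3LYP-D3(BJ)/def2-SVP in the gas phase stands at 24.4 kcal/mol below the complex of the two partners; C3-C4 is 1.56 Å long (bond order 0.97), O7-C6 is 1.56 Å long (0.88). The point at 99% of that stretch is not the path's end: its energy stands 7.6 kcal/mol above the minimum at the product end of the path. The whole path carries a reaction energy of -32.0 kcal/mol in electronic energy between the minima at the two ends of the path at B3LYP-D3(BJ)/def2-SVP in the gas phase.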